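`C/[N+:9]([O-:7])=[CH:4]/c1ccccc1Cl.N#CC[C:2]#[CH:3]`

C2 of the alkyne carries a cyanomethyl group in `C/[N+:9]([O-:7])=[CH:4]/c1ccccc1Cl.N#CC[C:2]#[CH:3]>>C[N:9]1[O:7][C:2](CC#N)=[CH:3][C@@H:4]1c1ccccc1Cl` and a 2-furyl ring in `C/[N+:9]([O-:7])=[CH:4]/c1ccccc1Cl.c1coc([C:2]#[CH:3])c1>>C[N:9]1[O:7][C:2](c2ccco2)=[CH:3][C@H:4]1c1ccccc1Cl`. The nitrone partner is the same in both, with a methyl group on N9 and an ortho-chlorophenyl group on C4. Two bonds form, C4-C3 at the terminal carbon and O7-C2 at the substituted carbon. In the same step C4-N9 drops to a single bond and C3-C2 drops to a double bond. The products are `C[N:9]1[O:7][C:2](CC#N)=[CH:3][C@@H:4]1c1ccccc1Cl` and `C[N:9]1[O:7][C:2](c2ccco2)=[CH:3][C@H:4]1c1ccccc1Cl`, each with a ring of five atoms: N9, O7, C2, C3 and C4. The one change in the structure stands directly on C2, an atom that gains a bond.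

From the structures one would expect a 2-furyl ring conjugated with the triple bond to stabilise the partially formed pi system at C2 in the transition state. The cyanomethyl group should act only inductively across its methylene unit, and its stabilisation would be weaker. The forecaster concluded that the 2-furyl member would have the lower barrier, and it also guessed a size for the gap.

Unless the sentence names something else, read every energy as electronic energy at ωB97M-V/def2-TZVP on geometries from B3LYP-D3(BJ)/def2-SVP in the gas phase and every barrier as measured from the separated molecules. The blind forecast that the 2-furyl member would have the lower barrier does not hold: the barrier in electronic energy above the separated molecules at ωB97M-V/def2-TZVP//B3LYP-D3(BJ)/def2-SVP in the gas phase for the 2-furyl member, 14.1 kcal/mol, is higher than that for the cyanomethyl member, 10.9 kcal/mol. As to the size of the gap, the blind forecast of 3.0 kcal/mol for the gap by which the 2-furyl member would lie below the other, both barriers taken in electronic energy above the separated molecules at ωB97M-V/def2-TZVP//B3LYP-D3(BJ)/def2-SVP in the gas phase, came out 6.2 kcal/mol too large. Going from the cyanomethyl member to the 2-furyl member, the barrier in electronic energy above the separated molecules at ωB97M-V/def2-TZVP//B3LYP-D3(BJ)/def2-SVP in the gas phase of the 2-furyl member lies 3.2 kcal/mol above that of the cyanomethyl member.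

At the transition state of each member the reacting atoms form a ring of five atoms. By bond order is meant the Wiberg bond order in the IAO basis, at B3LYP-D3(BJ)/def2-SVP. The bond to ask about at the substituted carbon is O7-C2: O7-C2 has made 31% of its change in bond order at the transition state of the cyanomethyl member, and O7-C2 has made 26% of its change in bond order at the transition state of the 2-furyl member. Turning to the terminal carbon, the two members are about the same in the mean share of their change in bond order that the two forming bonds have made and the share of its change in bond order that C4-C3 has made, all at the transition state. The transition state is early in both members. On how evenly the two new bonds change, the synchronicity at the transition state of the 2-furyl member, 0.82, is smaller than that at the transition state of the cyanomethyl member, 0.96. At the far end of the step, the reaction energy in electronic energy between the separate, relaxed molecules of the two sides at ωB97M-V/def2-TZVP//B3LYP-D3(BJ)/def2-SVP in the gas phase for the 2-furyl member, -50.4 kcal/mol, is higher than that for the cyanomethyl member, -52.1 kcal/mol. At the level of the geometries, the barrier in electronic energy above the separated molecules at B3LYP-D3(BJ)/def2-SVP in the gas phase for the 2-furyl member, 9.9 kcal/mol, is higher than that for the cyanomethyl member, 7.1 kcal/mol.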